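The ring of atoms in which the bonds change has five members at the saddle point of `Br[C:2]#[N+:4][O-:8].CO/[CH:3]=[CH:9]/C>>CO[C@@H:3]1[O:8][N:4]=[C:2](Br)[C@H:9]1C`: C2, N4 and O8 from one molecule, C3 and C9 from the other. As drawn, from left to right, this step is a 1,3-dipolar cycloaddition of a nitrile oxide to an alkene.

Read from the left, `[O-:8][N+:4]#[C:2]Br` is a linear chain of three heavy atoms with a bromine on its carbon end: C2 carries the bromine and is triply bonded to N4, which bears the formal positive charge, while O8 bears the formal negative charge. In `C/[CH:9]=[CH:3]/OC`, C3 carries the methoxy group, C9 carries the methyl group, and the two carbons share a double bond. Two bonds form, C2-C9 and O8-C3. C9-C3 drops to a single bond, and C2-N4 is drawn as a double bond on the right. The product `CO[C@@H:3]1[O:8][N:4]=[C:2](Br)[C@H:9]1C` is a ring of five atoms, with the bromine still on C2, the methoxy group on C3 and the methyl group on C9.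

The drawing names the bonds; the energies have to come from the calculation. The saddle point and the minima on both sides were optimised at B3LYP-D3(BJ)/def2-SVP, and M06-2X/6-31G(d) and ωB97M-V/def2-TZVP are single points on those structures. What does each change of level do to the barrier of this step? And how high is that barrier at each level?

The level is B3LYP-D3(BJ)/def2-SVP in the gas phase, the energies are given in electronic energy and a barrier is counted from the separated molecules, unless something else is named. From B3LYP-D3(BJ)/def2-SVP to M06-2X/6-31G(d)//B3LYP-D3(BJ)/def2-SVP the barrier, counted from the separated molecules, rises by 4.3 kcal/mol; both barriers are in electronic energy in the gas phase. For the remaining level, from B3LYP-D3(BJ)/def2-SVP to ωB97M-V/def2-TZVP//B3LYP-D3(BJ)/def2-SVP the barrier, counted from the separated molecules, rises by 5.4 kcal/mol; both barriers are in electronic energy in the gas phase.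

Now the barriers themselves, in the same order of levels. One set of structures, the saddle point and the minima on both sides as optimised at B3LYP-D3(BJ)/def2-SVP, gives a barrier in electronic energy above the separated molecules in the gas phase of 4.0 kcal/mol at B3LYP-D3(BJ)/def2-SVP, 8.3 kcal/mol at M06-2X/6-31G(d) and 9.4 kcal/mol at ωB97M-V/def2-TZVP.

What separates the two sides of the step once the ring is closed? The geometry's own level yields a reaction energy of -54.6 kcal/mol at B3LYP-D3(BJ)/def2-SVP in the gas phase, in electronic energy, between the separate, relaxed molecules of the two sides. The next level in the same order yields a reaction energy of -66.7 kcal/mol at M06-2X/6-31G(d)//B3LYP-D3(BJ)/def2-SVP in the gas phase, in electronic energy, between the separate, relaxed molecules of the two sides. The third yields a reaction energy of -62.9 kcal/mol at ωB97M-V/def2-TZVP//B3LYP-D3(BJ)/def2-SVP in the gas phase, in electronic energy, between the separate, relaxed molecules of the two sides.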